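`N1(C(=O)c2c3C(C)(C)CCc3[s:6][c:5]2[NH:7][C:2]([CH2:1]C(C)(C)C)=[O:3])CCC(CC1)(F)F`

The part that moves is the bond C2-N7, which joins the carbonyl carbon C2 to nitrogen N7 on this thiophene: `N1(C(=O)c2c3C(C)(C)CCc3[s:6][c:5]2[NH:7][C:2]([CH2:1]C(C)(C)C)=[O:3])CCC(CC1)(F)F`. What happens here is a turn around the bond from carbon to nitrogen in an N-aryl amide. N7 carries H7 and the thiophene carbon C5, while C2 carries O3 and the methylene C1 with its tertiary butyl group. The source of both geometries and energies is a neural network potential named OrbMol v2. What does the turn exchange? C5 and H7 trade places: C5 is on the side of O3 in the starting form, H7 in the final form.

The forecaster saw the kind of step, the drawing and a short note on the start, and no number. The forecaster read the start as the favoured trans arrangement, with the neopentyl group pointing away from the ring, the amide lying nearly flat on the thiophene and O3 sitting close to sulfur S6. H7 also reached toward the neighbouring ring carbonyl in a hydrogen bond, somewhat weakened because crowding from the gem-dimethyl ring twisted that tertiary amide. At the end the ring and C1 stood on the same side, and the forecaster reasoned that the ring had to twist, giving up conjugation, the sulfur-oxygen contact and part of the hydrogen bond, which put the end clearly uphill, beyond simple anilides. The barrier was taken from the cost of breaking amide resonance in a secondary amide, made somewhat cheaper by the pull of the nitrogen lone pair into the electron-poor thiophene, with some height added back by the extra contacts of the start. At the saddle, the forecaster reasoned, the lone pair lost its overlap with the carbonyl and C2-N7 had to lengthen.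

What did the calculation find? OrbMol v2 approximates ωB97M-V with def2-TZVPD. How does the turn run? At the top of the barrier the torsion O3-C2-N7-H7 comes to 61°; it is about 170° in the starting form and about -5° in the final form. The torsion angle O3-C2-N7-C5 reads -57° at the top of the barrier, against about 15° in the starting form and about 180° in the final form. At the top of the barrier both groups on N7 lean toward O3, one on each face of the carbonyl plane. And the axis itself? In the starting form C2-N7 is 1.38 Å, at the top of the barrier 1.46 Å, in the final form 1.38 Å. The guess of 1.43 Å for the axis at the saddle point turned out 0.03 Å too short. What happens at nitrogen? In the starting form the angle sum at N7 is 356°, at the top of the barrier about 330°, in the final form 360°. Just one of the two ways over the top was computed. Does anything else move? C1-C2 turns as well on the way. N7-C5 turns as well on the way. The departure from flat about N7-C5 reads about 85° at the top of the barrier, against about 55° in the starting form and about 55° in the final form. The computed start is thus more twisted than the nearly flat one the forecaster pictured, and about as twisted as the end. In the starting form C2-O3 is 1.21 Å, at the top of the barrier 1.20 Å, in the final form 1.22 Å. The zero is the first minimum, in gas-phase electronic energy. The turn takes a climb of 15.3 kcal/mol to the saddle point. The path was traced from a single starting conformer. On the barrier the forecaster named 17.0 kcal/mol, which is 1.7 kcal/mol too high. Where does the path end? The second minimum sits 3.8 kcal/mol above the first. For the end minus the start the guess stood at 5.0 kcal/mol, 1.2 kcal/mol too high. The final form faces a return barrier of 11.5 kcal/mol.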